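`CC(=O)c1ccc(-[n:9]2[n:5][c:6](C)[o:3][c:1]2=O)cc1`

A methyl group sits on C6 and an aryl ring on N9, and that aryl ring carries an acetyl group in the para position: `CC(=O)c1ccc(-[n:9]2[n:5][c:6](C)[o:3][c:1]2=O)cc1>>CC(=O)c1ccc([N-:9][N+:5]#[C:6]C)cc1.O=[C:1]=[O:3]`.

As drawn, from left to right, this step is a loss of carbon dioxide from a 1,3,4-oxadiazol-2(3H)-one to a nitrile imine.

The left side holds one molecule, `CC(=O)c1ccc(-[n:9]2[n:5][c:6](C)[o:3][c:1]2=O)cc1`, built around a five-membered ring of two nitrogens, two carbons and one oxygen. In that ring N9 is bonded to N5 and to C1, N5 to C6, C6 to O3, and O3 to C1. C1 also carries a carbonyl oxygen outside the ring, and C6 is drawn with a double bond to N5. No atom on the left carries a formal charge.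

The right side holds two molecules. One is the nitrile imine `C[C:6]#[N+:5][N-:9]c1ccc(C(C)=O)cc1`, an open chain of N9, N5 and C6, with a formal negative charge on N9 and a formal positive charge on N5. In it C6 has two neighbours, the methyl carbon and N5. The other is carbon dioxide, `O=[C:1]=[O:3]`, in which C1 has two neighbours, O3 and the former carbonyl oxygen, and O3 has C1 as its one neighbour.

Two ring bonds break, C6-O3 and N9-C1, and they split the ring into a fragment of three ring atoms, N9, N5 and C6, and a fragment of two, C1 and O3. No new bond appears between atoms that were apart on the left. C1-O3 rises to a double bond, and C6-N5 is drawn as a triple bond on the right.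

The geometries come from B3LYP-D3(BJ)/def2-SVP and stay the same at both levels; the comparison is of electronic energies in the gas phase; each reaction energy is taken between the separate, relaxed molecules of the two sides.

From B3LYP/def2-SVP to B3LYP-D3(BJ)/def2-SVP this step's reaction energy goes from 38.7 kcal/mol to 43.5 kcal/mol: the reaction energy shifts by +4.8 kcal/mol.

Among the 111 steps counted for this class, the same change of level shifts the reaction energy by +4.6 kcal/mol in the median, by +3.9 kcal/mol to +5.1 kcal/mol in eight of ten; this step is among those counted and lies inside that span.

On a further step of the class, the reaction energy at B3LYP-D3(BJ)/def2-SVP is estimated as the one at B3LYP/def2-SVP plus 4.6 kcal/mol; the margin is 0.7 kcal/mol, that span's farthest reach from its median; what the margin covers is the shift's spread among the counted steps, not the error of either level.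

Applied to this step, the rule turns 38.7 kcal/mol into 43.3 kcal/mol (plus 4.6 kcal/mol); the calculation at B3LYP-D3(BJ)/def2-SVP has 43.5 kcal/mol; 0.2 kcal/mol apart, inside the margin.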